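`c1ccc(C/[CH:9]=[S+:3]/[O-:8])cc1.CC(=O)[C:5]#[CH:2]`

Five atoms make up the ring in which the bonds change: C9, S3 and O8 from one molecule, C5 and C2 from the other. The whole step reads `c1ccc(C/[CH:9]=[S+:3]/[O-:8])cc1.CC(=O)[C:5]#[CH:2]>>CC(=O)[C:5]1=[CH:2][O:8][S:3][C@@H:9]1Cc1ccccc1`.

One molecule is `c1ccc(C/[CH:9]=[S+:3]/[O-:8])cc1`. Its reacting part is a chain of three atoms: C9 is double-bonded to S3, and S3 carries O8. As drawn, S3 has a formal positive charge and O8 a formal negative one. C9 bears one hydrogen and a benzyl group, a methylene linking C9 to a phenyl ring, and that group is drawn trans to O8 across the double bond.

The other molecule is `CC(=O)[C:5]#[CH:2]`. C5 and C2 are the two ends of its triple bond. C2 is the terminal carbon and bears one hydrogen. C5 bears an acetyl group, with its carbonyl carbon attached directly to C5.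

Two bonds form: C9-C5 joins the carbon end of the chain to the substituted alkyne carbon, and O8-C2 joins the oxygen end to the terminal alkyne carbon. In the same step, C9-S3 drops to a single bond and C5-C2 goes from a triple bond to a double bond.

The two molecules end up as one neutral product with no formal charges, `CC(=O)[C:5]1=[CH:2][O:8][S:3][C@@H:9]1Cc1ccccc1`. It contains a ring of five atoms, which runs C5, C2, O8, S3, C9 and back to C5. The acetyl group stays on C5, which is now an alkene carbon of the ring. C2 keeps its hydrogen and now carries O8, and O8 is bonded to S3 in the ring. C9 lies between S3 and C5 and keeps its hydrogen and its benzyl group. It is drawn as a stereocentre, and its benzyl group stands on the ring atom next to the one with the acetyl group.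

49 reactions that we have computed ourselves make up a card of this reaction's class: each, as drawn, a 1,3-dipolar cycloaddition of a sulfine (a thiocarbonyl oxide) to an alkyne, each with a path that joins its two ends; all of them are computed here along the path that bonds the substituted carbon of the alkyne to the carbon end of the dipole, and vary in the group trans to the oxygen on the thiocarbonyl S-oxide's hydrogen-bearing carbon and in the group on the triple bond. The level is ωB97M-V/def2-TZVP//B3LYP-D3(BJ)/def2-SVP in the gas phase, the energies are electronic, and a barrier counts from the separated molecules. Eight of ten barriers of the card lie between 14.8 kcal/mol and 23.4 kcal/mol; the median is 16.8 kcal/mol. With each member left out in turn, the median of the others misses its barrier by 2.6 kcal/mol on the mean and comes within two kcal/mol for 53% of them. For this reaction the estimate, the median of the other members, is 16.9 kcal/mol. The calculation gives a barrier of 15.1 kcal/mol. Against the card's middle eight tenths this barrier lies inside the span. The estimate came out 1.8 kcal/mol too high, a miss smaller than the card's mean error of 2.6 kcal/mol. At the saddle point, for C9-C5 the card's middle eight tenths run from 2.29 Å to 2.43 Å, the card's estimate is 2.35 Å, the calculated length 2.43 Å; for O8-C2 the card's middle eight tenths run from 1.92 Å to 2.09 Å, the card's estimate is 2.02 Å, the calculated length 1.92 Å. By how far its bonds have changed, this is an early transition state.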